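`[H]/[N:1]=[N+:7](/C(O)=[C-:8]/C)[CH3:2]`

As drawn, the reactant carries a methyl group, C2, on the positively charged nitrogen N7, and a further methyl group on the negatively charged carbon C8: `[H]/[N:1]=[N+:7](/C(O)=[C-:8]/C)[CH3:2]>>[H]/[N:1]=[N:7]/C(O)=[C:8](C)[CH3:2]`. A class here gathers steps in which the same bonds change; in this step a carbon-carbon bond forms and a carbon-nitrogen bond breaks; its fellow members are steps that start from one molecule, from a public data set, recomputed here. For the class it counts which bonds change and which of them share an atom, nothing else in the molecule; no member has more than 10 non-hydrogen atoms. N7 bears three substituents: the methyl carbon C2, the terminal nitrogen N1 through a double bond, and an unlabelled carbon. N1 carries a single hydrogen. The unlabelled carbon bears a hydroxyl group and stands in a carbon-carbon double bond to C8, which places one atom between N7 and C8. C8 has two bonds drawn to carbon, the double bond and the single bond to its methyl group, and it bears no hydrogen. The reactant is one overall neutral molecule with two formal charges of opposite sign, on N7 and C8. In the step, the C2-N7 bond breaks and the C2-C8 bond forms, and C2 passes from nitrogen to carbon across the hydroxyl-bearing carbon. The product is an uncharged molecule: C8 now bears two methyl groups, the new C2-C8 bond standing beside the bond to its original methyl group, and N7 bears N1 and the hydroxyl-bearing carbon alone. Electronic energies in the gas phase, barriers from the minimum at the reactant end of the path; both levels on geometries from B3LYP-D3(BJ)/def2-SVP. At M06-2X/def2-TZVP this step's barrier is 40.6 kcal/mol, at ωB97M-V/def2-TZVP 39.8 kcal/mol: a move by -0.8 kcal/mol. For that change the class's median is -0.4 kcal/mol over 155 steps computed alike; eight of ten lie between -1.3 kcal/mol and +1.2 kcal/mol; this step lies inside that span. The class's median move is small, -0.4 kcal/mol, so it is the allowance that counts; what carries over to a next step computed alike is the barrier at M06-2X/def2-TZVP plus the class's median, with an allowance of 1.6 kcal/mol, as an estimate of the barrier at ωB97M-V/def2-TZVP: the sum lay that near in eight of ten or more of the steps counted. On this step itself the barrier at M06-2X/def2-TZVP lies 0.8 kcal/mol from the one at ωB97M-V/def2-TZVP; the median added brings it to 40.2 kcal/mol, 0.4 kcal/mol away: within the allowance. The 155 steps counted include this step.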